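`C[CH:4]([CH:2]=[O:7])[C:8](N)=O.[OH2:6]`

Six atoms make up the ring in which the bonds change at the saddle point: H6, O6, C4, C8, C2 and O7. The step joins `CC(C=O)C(N)=O` and `O` to give `CC(O)C(O)C(N)=O`, and the labelled form `C[CH:4]([CH:2]=[O:7])[C:8](N)=O.[OH2:6]>>C[CH:4]([OH:6])[CH:2]([OH:7])[C:8](N)=O` shows where each atom ends. In the aldehyde, C4 carries a methyl group, the formyl carbon C2 and the amide carbon C8. In the product the amide carbon stands on C2, and C4 holds the hydroxyl oxygen O6 of the water molecule. The drawn structures therefore fix the list of changes. C4-C8 breaks and C2-C8 forms, which moves the amide group from one carbon to its neighbour. C4-O6 forms at the carbon that the amide group leaves. O6-H6 breaks and O7-H6 forms, which hands the hydrogen of water to the carbonyl oxygen. C2-O7 drops to a single bond.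

Three bonds form and two break within one step, and the question of interest to a reviewer is how high the saddle point of such a step lies, and how that height depends on the level named beside it. The convention comes before any value: unless something else is named, an energy here is an electronic energy at B3LYP-D3(BJ)/def2-SVP in the gas phase, and a barrier is counted from the separated molecules. For the level of the geometry, the calculation gives a barrier of 48.2 kcal/mol in electronic energy above the separated molecules at B3LYP-D3(BJ)/def2-SVP in the gas phase. What do single points on the same optimised structures give? The next level in turn yields a barrier of 55.7 kcal/mol in electronic energy above the separated molecules at M06-2X/def2-TZVP//B3LYP-D3(BJ)/def2-SVP in the gas phase. Against the geometry's own level, in electronic energy in the gas phase, the change from B3LYP-D3(BJ)/def2-SVP to M06-2X/def2-TZVP//B3LYP-D3(BJ)/def2-SVP raises the barrier, counted from the separated molecules, by 7.5 kcal/mol. The remaining level returns a barrier of 55.2 kcal/mol in electronic energy above the separated molecules at ωB97M-V/def2-TZVP//B3LYP-D3(BJ)/def2-SVP in the gas phase. For this last comparison, in electronic energy in the gas phase, the change from B3LYP-D3(BJ)/def2-SVP to ωB97M-V/def2-TZVP//B3LYP-D3(BJ)/def2-SVP raises the barrier, counted from the separated molecules, by 7.0 kcal/mol.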